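How do I read this reaction from one side of the arrow to the other, bond by bond?

The bonds to make in `C/[N:9]=[N+:4](\C)[N-:7]C(=O)C(F)(F)F.O=[N+]([O-])[CH:5]=[CH2:1]>>C[N:9]1[N:4](C)[N:7](C(=O)C(F)(F)F)[CH2:1][C@H:5]1[N+](=O)[O-]` are N9-C5 and N7-C1. Nothing has to be broken outright: N9-N4 drops to a single bond, and C5-C1 drops to a single bond. The step drawn here, read from left to right, is a 1,3-dipolar cycloaddition of an azimine to an alkene.

Take the left side atom by atom. The three-nitrogen chain runs N9, N4, N7. N9 carries a methyl group and is joined to N4 by a double bond. N4 carries the second methyl group and the formal positive charge. N7 carries the formal negative charge and an acyl group, a carbonyl whose carbon bears the trifluoromethyl group. In the alkene, C5 carries the nitro group, and C1 is the methylene end, joined to C5 by a double bond.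

On the right side of the arrow stands a five-membered ring. Its members are N9, N4, N7, C1 and C5, in that order around the ring. N9 is now bonded to the carbon with the nitro group, and N7 to the methylene carbon. Both methyl groups, the nitro group and the acyl group stay on the atoms that held them.

That is all the drawing tells you, and now we follow the path from the reactant end. Two conventions come next. Energies are given in electronic energy at B3LYP-D3(BJ)/def2-SVP in the gas phase, unless something else is named, and a barrier is counted from the complex of the two partners. By bond order is meant the Wiberg bond order in the IAO basis.

Take the pairs N9 and C5, N7 and C1: at 3% of the stretch of the path in which the bonds change the electronic energy at B3LYP-D3(BJ)/def2-SVP in the gas phase is 1.7 kcal/mol above the complex of the two partners, with N9-C5 at 2.77 Å (bond order 0.05), N7-C1 at 2.43 Å (0.12). The path has a single stage.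

Where does the transition state lie? The transition state comes at 39% of the stretch of the path in which the bonds change, and judged by how far the bond changes have come, the transition state is early.

How high is that saddle point? The calculation gives a barrier in electronic energy above the complex of the two partners at B3LYP-D3(BJ)/def2-SVP in the gas phase that comes to 8.2 kcal/mol. Beside it stands a barrier in electronic energy above the complex of the two partners at ωB97M-V/def2-TZVP//B3LYP-D3(BJ)/def2-SVP in the gas phase that comes to 12.8 kcal/mol.

Do N9-C5 and N7-C1 change together or one after the other? Along the path N9-C5 lags behind N7-C1. N7-C1 reaches half of its change at 38% of the stretch of the path in which the bonds change, and N9-C5 reaches half of its change at 75% of that stretch.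

Which of the two has come further at the saddle point? N7-C1 is further along than N9-C5 at the transition state.

Now take N9 and C5 once more, with N7 and C1: at 97% of the stretch of the path in which the bonds change the electronic energy at B3LYP-D3(BJ)/def2-SVP in the gas phase is 15.6 kcal/mol below the complex of the two partners, with N9-C5 at 1.53 Å (bond order 0.95), N7-C1 at 1.48 Å (0.95). At 97% of that stretch the path is not yet at its end: the energy there lies 11.9 kcal/mol above the minimum at the product end of the path. The step comes out with a reaction energy in electronic energy between the minima at the two ends of the path at B3LYP-D3(BJ)/def2-SVP in the gas phase that comes to -27.5 kcal/mol.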